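Notes to self on the hydroxymethyl shift in `CCO[C:3](=[O:1])[CH2:8]O`. What the forecaster could see: the two drawn structures, the list of changing bonds, the method and the medium. What it could not see: any energy, any length, any bond order from the calculation.

The structures first. In the reactant C8 is the methylene carbon that carries the hydroxyl group, and it is bonded to the ester carbon C3. O1 is the carbonyl oxygen on C3. In the product `CC[O+]=[C-:3][O:1][CH2:8]O` C8 sits on O1, and C3 is left with two oxygen neighbours and a formal negative charge next to a formally positive ethoxy oxygen. So C3-C8 breaks and O1-C8 forms, and C3-O1 drops to a single bond while the bond from C3 to the ethoxy oxygen rises to a double bond as drawn. The reacting atoms C3, O1 and C8 make a ring of three atoms at the saddle point.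

Now the forecast. The forecaster reasoned that the ester is a very stable function and that the product carbene is only partly propped up by its two oxygen neighbours. It reasoned that the reverse step would keep a barrier of its own, so the forward barrier should be that barrier stacked on the energy cost of the reaction. The forecaster thought the hydroxyl group on C8 would do next to nothing for the migrating carbon. It expected the ethoxy group on C3 to help only slightly. The forecaster argued that a step costing this much energy should have a saddle point that looks like the product. C8 was therefore expected to be largely detached from C3 and already close to O1. The forming contact should then be only somewhat stretched relative to an ordinary single bond between carbon and oxygen.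

On to the computed geometry. The starting value for the breaking bond is C3-C8 at 1.52 Å at the reactant end of the path. The optimised saddle point has C3-C8 at 2.10 Å at the transition state. The forecast of 2.05 Å for C3-C8 is 0.05 Å shorter than the calculated value and counts as a hit. For the other side of the ring, the calculation finds O1-C8 at 1.99 Å, against O1-C8 at 1.44 Å at the product end of the path. For this new contact, the blind forecast of 1.85 Å for O1-C8 at the transition state is 0.14 Å shorter than the calculated value and counts as a hit. The saddle point carries a single imaginary frequency of 709i cm-1.

Convention for energies: unless something else is named, an energy here is an electronic energy at ωB97M-V/def2-TZVP on geometries from B3LYP-D3(BJ)/def2-SVP in the gas phase, and a barrier is counted from the minimum at the reactant end of the path. The reaction comes with a reaction energy in electronic energy between the minima at the two ends of the path at ωB97M-V/def2-TZVP//B3LYP-D3(BJ)/def2-SVP in the gas phase that comes to 53.0 kcal/mol. The climb comes out as a barrier in electronic energy above the minimum at the reactant end of the path at ωB97M-V/def2-TZVP//B3LYP-D3(BJ)/def2-SVP in the gas phase that comes to 98.5 kcal/mol. The blind forecast of 85.0 kcal/mol for the barrier in electronic energy above the minimum at the reactant end of the path at ωB97M-V/def2-TZVP//B3LYP-D3(BJ)/def2-SVP in the gas phase lies 13.5 kcal/mol under the calculated value.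

Last question: where on the way from ester to carbene does the saddle point sit? A note on definitions: the charges are IAO charges and the bond orders are of Wiberg's kind, in the IAO basis, at B3LYP-D3(BJ)/def2-SVP. In bond-order terms, C3-C8 has covered 64% of the way to its product bond order at the transition state, and O1-C8 has covered 30% of the way to its product bond order. Averaged, the two forming and breaking bonds have made 47% of their change in bond order on average. As to position, the blind forecast that the transition state would be late does not hold: the transition state is central.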